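`CCC[N+:6]([BH-:9](C)C)=[C:1](C)C>>CCC[N:6]([B:9](C)C)[CH:1](C)C`

`C[BH-:9](C)[N+:6](C(F)F)=[C:1](C)C>>C[B:9](C)[N:6](C(F)F)[CH:1](C)C`

The two reactions drawn here belong to one class: read from left to right, each is a hydride shift from boron to carbon in the Lewis adduct of a borane and an imine.

The propyl member and the difluoromethyl member share the same reacting atoms: boron B9, hydrogen H9, nitrogen N6 and carbon C1. In each reactant, B9 bears two methyl groups and H9 and is bonded to N6, with a formal negative charge on boron and a formal positive charge on nitrogen. N6 is joined by a double bond to C1, which bears two methyl groups of its own. In both reactions, the B9-H9 bond breaks and the H9-C1 bond forms in the same step. The C1-N6 bond drops to a single bond, and the drawn products carry no formal charges. The one group that is changed is the third substituent on N6: a propyl group in the propyl member and a difluoromethyl group in the difluoromethyl member. This group is bonded directly to N6, the atom that stands between B9 and C1, and neither bond drawn as forming or breaking involves it. Each product is a neutral molecule with three-coordinate boron: B9 bears two methyl groups and N6, while C1 now bears the former H9 and two methyl groups.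

Each structure is the one optimised in the gas phase, with the solvent model added by a single-point calculation; which barrier is the lower is said only for gaps over 1.0 kcal/mol; the numbers compared are electronic energies at B3LYP-D3(BJ)/def2-SVP; both members' barriers are counted from the reactant at its lowest located minimum.

In the gas phase the calculation gives 25.4 kcal/mol for the propyl member and 20.7 kcal/mol for the difluoromethyl member: the two lie 4.7 kcal/mol apart, and the difluoromethyl member has the lower barrier.

For the propyl member the barrier in a conductor-like polarizable continuum model of toluene is 26.6 kcal/mol, for the difluoromethyl member it is 21.4 kcal/mol; between the two lies a gap of 5.2 kcal/mol, the difluoromethyl member being the lower.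

From the gas phase to the conductor-like model of toluene the propyl member's barrier moves by +1.2 kcal/mol and the difluoromethyl member's by +0.7 kcal/mol; the gap between the two, counted as the difluoromethyl member's barrier less the propyl member's, changes from -4.7 kcal/mol to -5.2 kcal/mol, by 0.5 kcal/mol.

Across 115 counted pairs of 80 reactions in this class, the sizes of the moves have these medians: 1.4 kcal/mol for a barrier, 0.3 kcal/mol for a gap; for eight of ten gaps the move is 0.6 kcal/mol or less; of the 75 pairs whose gap is called in the gas phase, the order in the conductor-like model of toluene is the same in 71, the reverse in none and too close to call in 4; the count takes in this pair too.

Where a further pair of the class comes in, the gap in the conductor-like model of toluene is usually found within 0.6 kcal/mol of the gap in the gas phase; a barrier by itself moves by 1.4 kcal/mol in the median, at least twice as far as a gap (0.3 kcal/mol); the 0.6 kcal/mol comes from the spread of the gaps' moves and says nothing of the error of the continuum model.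

Here the gap moves by 0.5 kcal/mol, which is within the allowance of 0.6 kcal/mol; and the order stands: the lower barrier is the difluoromethyl member's in the gas phase and in the conductor-like model of toluene.

How often such an estimate holds was counted on some computed cases of the class; for further cases it may hold less often.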